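`C[NH:3][CH:9](C#N)C#N`

Bonds to be made and broken at N3, C9 and H9, as drawn: `C[NH:3][CH:9](C#N)C#N>>C[NH2+:3][C-:9](C#N)C#N`. This step is classed by the bonds that change in it: a hydrogen-nitrogen bond forms and a carbon-hydrogen bond breaks; the other members are steps that start from one molecule, taken from two public data sets and computed anew, that share this pattern. The sorting looks at the changing bonds and at which of them share an atom, at nothing beyond in the molecule; the members hold up to 9 non-hydrogen atoms. N3-H9 has to be made and C9-H9 has to be broken, and the two bonds share H9. The reactant is a small neutral amine, a malononitrile whose central carbon carries a methylamino group. N3 is a secondary amine nitrogen: it bears a methyl group, its own hydrogen and C9. C9 is a saturated carbon with four single bonds, to N3, to H9 and to the two cyano groups. Each cyano group is joined to C9 through its carbon, and its triple bond ends in a nitrogen. N3 and C9 are bonded directly to each other, so the atom that gives up H9 and the atom that takes it are neighbours. The reactant as drawn holds no ring and no formal charge. The product carries the new N3-H9 bond. N3 now bears two hydrogens, the methyl group and C9, and has a formal positive charge. C9 now bears N3 and the two cyano groups, and has a formal negative charge. The molecule as a whole is neutral. One level throughout, B3LYP-D3(BJ)/def2-SVP, geometries and harmonic frequencies included; 298.15 K, an ideal gas at 1 atm; in this class one molecule passes through the saddle point; each barrier is taken from the minimum at the reactant end of the path. Zero-point energy, thermal enthalpy and entropy all change on the way up; the first two changes, and minus the temperature times the third, make the electronic barrier a free energy of activation. The electronic barrier of this step, 55.8 kcal/mol, becomes 52.4 kcal/mol in free energy: the correction amounts to -3.4 kcal/mol. Taken alone the entropy term amounts to -0.2 kcal/mol; with one molecule, translation is kept and rotation nearly so, and what changes is vibration. Counted over 197 of the class's steps, the correction has a median of -3.7 kcal/mol; the middle four fifths reach from -4.4 kcal/mol to -3.0 kcal/mol; the step told here lies inside that range. The rule to carry over: electronic barrier less 3.7 kcal/mol gives the barrier in free energy, within 0.7 kcal/mol for at least four in five counted steps. 55.8 kcal/mol less 3.7 kcal/mol leaves 52.1 kcal/mol; computed: 52.4 kcal/mol; the gap, 0.3 kcal/mol, lies inside the margin.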